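`COC(=O)C[C:1]#[N+:8][S-:4].O=C[CH:9]=[CH2:2]>>COC(=O)C[C:1]1=[N:8][S:4][C@H:9](C=O)[CH2:2]1`

`COC(=O)C[C:1]#[N+:8][S-:4].NC(=O)[CH:9]=[CH2:2]>>COC(=O)C[C:1]1=[N:8][S:4][C@H:9](C(N)=O)[CH2:2]1`

Taken from left to right as drawn, each of the two reactions is a 1,3-dipolar cycloaddition of a nitrile sulfide to an alkene.

Same in the formyl member and the carbamoyl member: the left-hand side holds the nitrile sulfide `COC(=O)C[C:1]#[N+:8][S-:4]`, with the ester group joined through a methylene carbon to C1, C1 triple-bonded to N8, and S4 on N8. N8 bears the positive formal charge, S4 the negative one. Its partner on that side is an alkene, with C2 as the methylene end and C9 as the carbon carrying the varied group. The right-hand side is one molecule, built on a five-membered ring of C1, N8, S4, C9 and C2. Two new bonds close that ring: C1-C2 forms and S4-C9 forms. C2-C9 drops to a single bond. C1-N8, triple on the left, is a double bond on the right. The formal charges on N8 and S4 are gone.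

The one change: C9 carries a formyl group in the formyl member, `[CH2:2]=[CH:9]C=O`, and a carbamoyl group in the carbamoyl member, `[CH2:2]=[CH:9]C(N)=O`. The two groups differ at the carbonyl carbon bonded to C9: a hydrogen in the formyl group, an amino group in the carbamoyl group. On both sides the group sits directly on C9, an atom whose bonds change. On the left C9 is an alkene carbon. On the right, in `COC(=O)C[C:1]1=[N:8][S:4][C@H:9](C=O)[CH2:2]1` and `COC(=O)C[C:1]1=[N:8][S:4][C@H:9](C(N)=O)[CH2:2]1`, C9 is a ring carbon bonded to S4 and C2, with the group outside the ring.

Two reaction energies within 1.0 kcal/mol of each other are too close to call; otherwise the more negative one is named as the lower; only the level changes; the reaction energies stay electronic and in the gas phase; both reaction energies are defined alike: the difference between the separate, relaxed molecules of the two sides, with the left-hand side subtracted; the same structures, those optimised at B3LYP-D3(BJ)/def2-SVP, are used at both levels.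

Taken at B3LYP-D3(BJ)/def2-SVP, the reaction energy is -47.0 kcal/mol in the formyl member's case and -49.4 kcal/mol in the carbamoyl member's; the two differ by 2.4 kcal/mol, with the carbamoyl member the lower.

The reaction energies at B3LYP-D3(BJ)/def2-TZVP are -43.3 kcal/mol (the formyl member) and -44.7 kcal/mol (the carbamoyl member); the carbamoyl member's reaction energy is the lower of the two, by 1.4 kcal/mol.

Run the carbamoyl member's reaction forwards and the formyl member's backwards, on paper: the energy of that exchange is the carbamoyl member's reaction energy less the formyl member's.

As the level changes, the formyl member's reaction energy shifts by +3.7 kcal/mol, the carbamoyl member's by +4.7 kcal/mol; the difference was -2.4 kcal/mol and becomes -1.4 kcal/mol: a change of 1.0 kcal/mol.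

The count for this class covers 1,143 pairs built from 638 reactions: 0.5 kcal/mol is the median size of a difference's change, 3.6 kcal/mol that of a reaction energy's shift; in eight pairs out of ten the change is 1.1 kcal/mol or less; 887 pairs can be ranked at B3LYP-D3(BJ)/def2-SVP, and at B3LYP-D3(BJ)/def2-TZVP the ranking is unchanged in 827, reversed in none and lost, as too close, in 60; the pairs counted for the class include this pair.

For a pair of the class that was not counted, the difference at B3LYP-D3(BJ)/def2-SVP is kept as the estimate at B3LYP-D3(BJ)/def2-TZVP, with 1.1 kcal/mol either way covering eight cases out of ten; the ranking is kept in 827 of 887 ranked pairs; one reaction energy alone shifts by 3.6 kcal/mol in the median, at least double the 0.5 kcal/mol of a difference; what is measured is the change of level, not the error of either level.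

Held against that rule, this pair's difference changes by 1.0 kcal/mol, within the rule's 1.1 kcal/mol; the carbamoyl member stays the lower member, at B3LYP-D3(BJ)/def2-SVP and at B3LYP-D3(BJ)/def2-TZVP.

How often such an estimate holds was counted on some computed cases of the class; for further cases it may hold less often.

B3LYP-D3(BJ)/def2-TZVP puts the reaction energies too high: on the same geometries ωB97M-V/def2-TZVP gives -54.3 kcal/mol for the formyl member and -55.2 kcal/mol for the carbamoyl member.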